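`CC(C)[N+:8]([B-:9](F)(F)[CH2:5][CH:3]=[CH2:1])=[CH2:7]`

The isopropyl group on N8 of `[CH2:1]=[CH:3][CH2:5][B-:9](F)(F)[N+:8](=[CH2:7])C(C)C` is replaced by a cyanomethyl group in `[CH2:1]=[CH:3][CH2:5][B-:9](F)(F)[N+:8](=[CH2:7])CC#N`, and nothing else in the structure differs. In both reactants, N8 is joined to the methylene carbon C7 by a double bond and to B9 by a single bond, and B9 carries two fluorines and the three-carbon chain C5, C3, C1.

What happens to this skeleton? Drawn for the isopropyl member, the step is `CC(C)[N+:8]([B-:9](F)(F)[CH2:5][CH:3]=[CH2:1])=[CH2:7]>>CC(C)[N:8]([B:9](F)F)[CH2:7][CH2:1][CH:3]=[CH2:5]`. C1-C7 forms and C5-B9 breaks. C3-C5 rises to a double bond, while C1-C3 and N8-C7 each drop to a single bond. The varied group stands on N8, and N8 is bonded to C7 and to B9. It therefore sits next to one atom of the forming bond and one atom of the breaking bond.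

Two things are open. How high is the barrier with each group, and what differs at the transition state?

Take the barrier. Unless the sentence names something else, read every energy as electronic energy at ωB97M-V/def2-TZVP on geometries from B3LYP-D3(BJ)/def2-SVP in the gas phase and every barrier as measured from the reactant at its lowest located minimum. In the calculation, from the isopropyl member to the cyanomethyl member the barrier in electronic energy above the reactant at its lowest located minimum at ωB97M-V/def2-TZVP//B3LYP-D3(BJ)/def2-SVP in the gas phase goes down by 1.6 kcal/mol, from 16.8 kcal/mol to 15.2 kcal/mol.

Now the transition states. The reacting atoms of each member form a ring of six atoms, with a boat shape. For the bonds themselves, charges are IAO charges and bond orders are Wiberg bond orders in the IAO basis, at B3LYP-D3(BJ)/def2-SVP.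

C7 is the atom bonded to N8 on the forming side, and B9 is the atom bonded to N8 on the breaking side. In the isopropyl member, which has come further, C1-C7 or C5-B9? Here C1-C7 and C5-B9 are about equally far along at the transition state of the isopropyl member.

How far have the two bonds come in each member? Across the pair, the mean share of their change in bond order that the two forming and breaking bonds have made at the transition state of the isopropyl member, 43%, is larger than that at the transition state of the cyanomethyl member, 36%.

How evenly do C1-C7 and C5-B9 change? The calculation finds that the synchronicity at the transition state of the cyanomethyl member, 0.86, is smaller than that at the transition state of the isopropyl member, 0.99.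

Where on the path does each saddle point stand? For the first member, the transition state of the isopropyl member is central, and for the second, the transition state of the cyanomethyl member is early.

What charge sits on the four atoms of the two bonds, C1, C5, B9 and C7? Computed side by side, the two members are about the same in the charge on C1, the charge on C5, the charge on B9 and the charge on C7, all at the transition state.

Where does the step end? The products are `[CH2:5]=[CH:3][CH2:1][CH2:7][N:8]([B:9](F)F)C(C)C` and `[CH2:5]=[CH:3][CH2:1][CH2:7][N:8](CC#N)[B:9](F)F`. In each, C7 is bonded to C1, the double bond stands between C3 and C5, and B9 remains on N8 with its two fluorines. For these end points, the reaction energy in electronic energy between the reactant and the product, each at its lowest located minimum at ωB97M-V/def2-TZVP//B3LYP-D3(BJ)/def2-SVP in the gas phase for the cyanomethyl member, -27.6 kcal/mol, is lower than that for the isopropyl member, -25.1 kcal/mol.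

One question remains: how do the two barriers compare at the level of the geometries? There, the barrier in electronic energy above the reactant at its lowest located minimum at B3LYP-D3(BJ)/def2-SVP in the gas phase for the isopropyl member, 12.5 kcal/mol, is higher than that for the cyanomethyl member, 10.3 kcal/mol.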